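`COc1ccc([C:1]#[N+:9][O-:2])cc1.C[C:8]1=[CH:5]C1>>COc1ccc([C:1]2=[N:9][O:2][C@@:8]3(C)C[C@@H:5]23)cc1`

`[CH:1]#[N+:9][O-:2].C[C:8]1=[CH:5]C1>>C[C@:8]12C[C@H:5]1[CH:1]=[N:9][O:2]2`

Each of the two reactions drawn here, read from left to right, is a 1,3-dipolar cycloaddition of a nitrile oxide to an alkene.

In both reactions the alkene partner is the same: a three-membered carbon ring with a double bond between C5 and C8, a methyl group on C8, a hydrogen atom on C5 and a methylene group as the third ring atom. The other partner in both contains the same chain of three atoms, C1, N9 and O2, with a triple bond between C1 and N9, a formal positive charge on N9 and a formal negative charge on O2. The two ends of that chain add across the double bond: C1-C5 forms and O2-C8 forms, so two bonds form in each reaction, and no bond is drawn as broken. C5-C8 drops to a single bond and remains in the three-membered ring. C1-N9 is drawn as a double bond in each product, where N9 and O2 carry no formal charge. The one group that differs sits directly on C1, an atom that receives a new bond. The 4-methoxyphenyl member has a benzene ring there, with a methoxy group on the ring position opposite the carbon joined to C1; the hydrogen member has a hydrogen atom there. Each product is bicyclic: a five-membered ring of C1, N9, O2, C8 and C5 is fused along C5-C8 to the three-membered ring, with the methyl group on C8 and the varied group on C1.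

The barriers are given at B3LYP-D3(BJ)/def2-SVP, in the gas phase, all of them; both kinds of energy rest on the geometries computed at B3LYP-D3(BJ)/def2-SVP, and the harmonic frequencies are computed there too; either member's barrier starts from the separated molecules; gaps of 1.0 kcal/mol or less are left uncalled; the free energies are for 298.15 K, each molecule taken as an ideal gas at 1 atm; at the saddle point the two molecules move as one: of two molecules' translation and rotation only one molecule's is left, and the free energy counts that loss where the electronic energy does not.

The 4-methoxyphenyl member comes to a barrier of 6.0 kcal/mol in electronic energy, the hydrogen member to one of 7.3 kcal/mol; between the two lies a gap of 1.3 kcal/mol, the 4-methoxyphenyl member being the lower.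

In free energy one finds a barrier of 19.0 kcal/mol for the 4-methoxyphenyl member and of 19.1 kcal/mol for the hydrogen member; with 0.1 kcal/mol between the two, the barriers are too close to call.

The barriers move by +13.0 kcal/mol for the 4-methoxyphenyl member and by +11.8 kcal/mol for the hydrogen member between electronic energy and free energy; the gap, the hydrogen member's barrier less the 4-methoxyphenyl member's, goes from +1.3 kcal/mol to +0.1 kcal/mol: a move of 1.2 kcal/mol.

Among 781 counted pairs that 884 reactions of the class form, 13.0 kcal/mol is the median size of a barrier's move and 0.4 kcal/mol that of a gap's; eight of ten gaps move by 0.8 kcal/mol or less; 445 of the pairs have a gap that is called in electronic energy: in free energy the order is kept in 367 of these, turned round in none and too close to call in 78; this pair is among those counted.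

For a further pair of this class, the gap in electronic energy carries over to free energy as it is, within 0.8 kcal/mol in eight cases of ten; against a gap's 0.4 kcal/mol, a barrier's own median move is 13.0 kcal/mol: twice as much or more; how true the harmonic treatment is lies outside these numbers.

Worked on this pair: a move of 1.2 kcal/mol, beyond the allowance of 0.8 kcal/mol; the order of the two is called in electronic energy and too close to call in free energy.

How often such an estimate holds was counted on some computed cases of the class; for further cases it may hold less often.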